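`[CH:6]#[N+:5][NH-:3].C/[CH:1]=[CH:7]/[N+](=O)[O-]`

To make C6-C7 and N3-C1, and to give up bond order elsewhere, what do you have to start from? Here is the reaction as drawn: `[CH:6]#[N+:5][NH-:3].C/[CH:1]=[CH:7]/[N+](=O)[O-]>>C[C@H:1]1[NH:3][N:5]=[CH:6][C@@H:7]1[N+](=O)[O-]`. As drawn, from left to right, this step is a 1,3-dipolar cycloaddition of a nitrile imine to an alkene. Take the left side. The nitrile imine `[CH:6]#[N+:5][NH-:3]` is a chain of three heavy atoms: C6 carries one hydrogen and a triple bond to N5, N5 has a positive formal charge, and N3 carries one hydrogen and a negative formal charge. Its partner, the alkene `C/[CH:1]=[CH:7]/[N+](=O)[O-]`, has the double bond C7-C1, with a methyl group on C1 and a nitro group on C7. What do you find on the right? The product `C[C@H:1]1[NH:3][N:5]=[CH:6][C@@H:7]1[N+](=O)[O-]` is a ring of five atoms: N3, N5, C6, C7 and C1. Must anything break? As drawn, no bond is lost outright: C7-C1 drops to a single bond, and C6-N5 is a double bond. The formal charges on N5 and N3 are gone, and C1 and C7 are now stereocentres. Each reaction energy is taken between the separate, relaxed molecules of the two sides; all energies are electronic energies in the gas phase; one set of geometries, optimised at B3LYP-D3(BJ)/def2-SVP, serves both levels. At M06-2X/def2-TZVP this step's reaction energy is -63.1 kcal/mol; at ωB97M-V/def2-TZVP it is -66.4 kcal/mol: the reaction energy shifts by -3.3 kcal/mol. For this class (323 counted steps), the shift has its median at -3.4 kcal/mol; -4.1 kcal/mol to -2.9 kcal/mol holds eight of ten; this step, one of those counted, lies inside that span. On a further step of the class, take 3.4 kcal/mol off the value at M06-2X/def2-TZVP, and the result estimates its reaction energy at ωB97M-V/def2-TZVP, usually to within 0.7 kcal/mol, as far as that span reaches from the median; it is the shift's spread that the margin measures: how near either level comes to the true value is another matter. Applied to this step, the rule turns -63.1 kcal/mol into -66.5 kcal/mol (less 3.4 kcal/mol); the calculation at ωB97M-V/def2-TZVP has -66.4 kcal/mol, a gap of 0.1 kcal/mol, inside the margin.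

How often such an estimate holds was counted on some computed cases of the class; for further cases it may hold less often.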